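Bonds to make and break, starting from the reaction as drawn: `CC(C)(C)[C:1]1=[C:4](C(F)(F)F)[C:6](=[O:5])[C:2](=[O:10])[O:9]1>>CC(C)(C)[C:1]([C:4](C(F)(F)F)=[C:6]=[O:5])=[O:9].[C-:2]#[O+:10]`. The step drawn here, read from left to right, is a loss of carbon monoxide from a furan-2,3-dione to an alpha-oxoketene.

Two bonds have to break, O9-C2 and C2-C6, and both are bonds to C2. Between them they cut C2 out of the ring with O10 still attached. No bond between separate atoms has to be made: every other change is one of order, between atoms that stay bonded.

The reactant is a five-membered ring of four carbons and one oxygen, read around as C1, C4, C6, C2, O9. C1 and C4 carry the ring's carbon-carbon double bond. C1 also bears the tert-butyl group and is bonded to the ring oxygen O9, while C4 bears the trifluoromethyl group. C6 and C2 are neighbouring carbonyl carbons, C6 with O5 and C2 with O10, and C2 is the carbon bonded to O9.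

Now the changes of order. O9-C1 rises to a double bond. C4-C1 drops to a single bond. C6-C4 rises to a double bond. C6-O5 is drawn as a double bond on both sides. C2-O10 is drawn as a double bond in the reactant and as the triple bond of carbon monoxide in the product, with a formal minus charge on C2 and a formal plus charge on O10.

The organic product is an open chain, and what is new in it is a ketene made of C4, C6 and O5, next to a ketone at C1. C6 now carries nothing beyond C4 and O5.

In this class one molecule passes through the saddle point; level, geometries and harmonic frequencies: B3LYP-D3(BJ)/def2-SVP; an ideal gas, 298.15 K, 1 atm; barriers count from the reactant at its lowest located minimum. A Gibbs free energy of activation adds to the electronic barrier the changes in zero-point energy, thermal enthalpy and, times minus the temperature, entropy. In electronic energy 33.4 kcal/mol, in free energy 29.5 kcal/mol: this reaction's correction comes to -3.9 kcal/mol. The entropy term alone comes to -1.7 kcal/mol: a single molecule keeps its translation and nearly all its rotation on the way to the saddle point. 313 reactions counted for the class: a median correction of -4.0 kcal/mol, four in five between -4.5 kcal/mol and -3.2 kcal/mol; here it lies inside that range. A margin of 0.8 kcal/mol around the electronic barrier less 4.0 kcal/mol took in at least four in five of these reactions: keep it for a further reaction. Here: 29.4 kcal/mol with the median correction, 29.5 kcal/mol by the calculation: 0.1 kcal/mol apart, inside the margin.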